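Start with the ring of six reacting atoms at the saddle point of this step, and read it off the drawing: `C=C(C)[CH:3]=[O:4].N#[C:9][CH2:7][CH3:1]>>[CH2:1]=[CH2:7].C=C(C)[CH:3]([OH:4])[C:9]#N`. A carbon-carbon bond forms, a hydrogen-oxygen bond forms, a carbon-carbon bond breaks, a carbon-hydrogen bond breaks, a carbon-carbon single bond becomes a double bond and a carbon-oxygen double bond becomes a single bond: this step and the other members of its class, steps that start from two molecules, taken from a public data set and computed anew, share this pattern of bonds. The class takes in which changing bonds share an atom and leaves out all else in a structure; in size the members go up to 10 non-hydrogen atoms.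

What are the two molecules? On the left stands an unsaturated aldehyde: C3 carries O4 by a double bond, one hydrogen of its own and an isopropenyl group, a carbon that bears a methyl group and a methylene end. Its partner is propanenitrile, a chain of three carbons. C9 is the nitrile carbon, with its nitrogen on a triple bond. C7 is a methylene carbon, with two hydrogens beside its links to C9 and C1. C1 is the methyl carbon, and H1 is one of its three hydrogens. Which atoms make up the ring, then? You go from C1 to H1, from H1 to O4, from O4 to C3, from C3 to C9, from C9 to C7 and from C7 back to C1. And what happens to those links? C7-C9 breaks, and C9-C3 forms. C1-H1 breaks, and H1-O4 forms. C3-O4 drops to a single bond, and C7-C1 rises to a double bond. What comes out? You get ethylene, `[CH2:1]=[CH2:7]`, with two hydrogens on each of C1 and C7, and a cyanohydrin, `C=C(C)[CH:3]([OH:4])[C:9]#N`, in which C3 now bears a hydroxyl group and a cyano group.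

The two barriers are taken from the separated molecules; one level serves throughout, B3LYP-D3(BJ)/def2-SVP, for geometries and harmonic frequencies too; free energies are for ideal gases at 1 atm each, 298.15 K; in this class two molecules meet at the saddle point. The Gibbs free energy of activation is the electronic barrier plus the changes in zero-point energy and thermal enthalpy, plus the entropy term, which is minus the temperature times the change in entropy. A correction of +10.0 kcal/mol leads from this step's barrier of 67.8 kcal/mol in electronic energy to 77.8 kcal/mol in free energy. Two molecules become one unit at the saddle point, so free motion turns into vibration: the entropy term alone comes to +13.0 kcal/mol. Counted over 48 of the class's steps, the correction has a median of +10.3 kcal/mol; the middle four fifths reach from +8.5 kcal/mol to +12.5 kcal/mol; the step told here lies inside that range. Adding 10.3 kcal/mol to the electronic barrier of each of these steps gave the one in free energy to within 2.2 kcal/mol in at least four cases in five: the margin to keep. On this step the rule predicts 78.1 kcal/mol, the calculation finds 77.8 kcal/mol, 0.3 kcal/mol away, inside the margin. B3LYP-D3(BJ)/def2-SVP puts this step's electronic barrier too low: on the same geometries ωB97M-V/def2-TZVP gives 78.2 kcal/mol.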